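`Cl[C:8](=[CH2:2])[CH:5]=[O:6].CCO[CH:7]=[CH2:1]>>CCO[C@H:7]1[O:6][CH:5]=[C:8](Cl)[CH2:2][CH2:1]1`

`F[C:8](=[CH2:2])[CH:5]=[O:6].CCO[CH:7]=[CH2:1]>>CCO[C@H:7]1[O:6][CH:5]=[C:8](F)[CH2:2][CH2:1]1`

The two reactions shown share their class: either one, taken from left to right as drawn, is a hetero-Diels-Alder reaction of a heterodiene with an alkene.

The single change between the two drawings is the halogen on C8: the chloro member carries chlorine there, the fluoro member carries fluorine. Everything else I describe applies to both. On the left-hand side stand two molecules. One is a small aldehyde: C5 is the aldehyde carbon, double-bonded to O6, and it is attached to C8, which is double-bonded to the methylene end C2. The other is an alkene, with an ethoxy group on C7 and a methylene end at C1. On the right-hand side stands one molecule, a six-membered ring made of O6, C5, C8, C2, C1 and C7. The right-hand side has two bonds that the left-hand side lacks: C2-C1 joins the two methylene ends, and O6-C7 joins the aldehyde oxygen to the ethoxy-bearing carbon. C2-C8 drops to a single bond, C5-O6 drops to a single bond, C1-C7 drops to a single bond, and C8-C5 rises to a double bond. The halogen sits on C8 on both sides, so it stands directly on an atom whose bonds change, and next to C2 and C5.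

Right-hand side less left-hand side, taken between the separate, relaxed molecules of the two sides: that is either member's reaction energy; structures are not part of the comparison: reactants and products are those of B3LYP-D3(BJ)/def2-SVP, and so are the harmonic frequencies; lower means further towards the negative; at 1.0 kcal/mol or less apart, two reaction energies are too close to call; the reaction energies compared come from the single level B3LYP-D3(BJ)/def2-SVP, for the gas phase; the conditions behind a free energy are an ideal gas at 1 atm for each molecule, and 298.15 K; a product that is one molecule has less free motion than the two reactants had, and only the free energy counts that loss of entropy. In electronic energy the chloro member shows a reaction energy of -36.4 kcal/mol, the fluoro member one of -33.5 kcal/mol; the difference comes to 2.9 kcal/mol, and the lower value belongs to the chloro member. Taken in free energy, the reaction energy is -17.7 kcal/mol in the chloro member's case and -15.0 kcal/mol in the fluoro member's, so that the chloro member lies 2.7 kcal/mol lower. The difference, the fluoro member's reaction energy less the chloro member's, is what a formal exchange would cost or give: the fluoro member's reaction forwards together with the chloro member's backwards. From electronic energy to free energy, +18.7 kcal/mol is the shift of the chloro member's reaction energy and +18.5 kcal/mol that of the fluoro member's: the difference goes from +2.9 kcal/mol to +2.7 kcal/mol, a change of 0.2 kcal/mol. The count for this class covers 112 pairs built from 141 reactions: one reaction energy shifts by 19.0 kcal/mol and a pair's difference by 0.2 kcal/mol (median sizes); in eight pairs out of ten the difference changes by 0.4 kcal/mol at most; a lower member is named in electronic energy in 76 pairs; in free energy that member stays lower in 69, gives way in none, and the call is too close in 7; this pair is one of the pairs counted for the class. In the case of one more pair from this class, no correction is applied: the difference in electronic energy is taken over in free energy, and eight times out of ten that misses by 0.4 kcal/mol or less; the ranking is kept in 69 of 76 ranked pairs; for a single reaction energy the median shift is 19.0 kcal/mol: at least twice a difference's 0.2 kcal/mol; what is measured is the change of the kind of energy, not the error of the harmonic treatment. This pair: a change of 0.2 kcal/mol in the difference, within the 0.4 kcal/mol that covers eight pairs in ten; and the chloro member keeps the lower reaction energy from electronic energy to free energy.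

How often such an estimate holds was counted on some computed cases of the class; for further cases it may hold less often.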